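Read from the structures as drawn, each reacting atom of this step carries groups that can be named directly. In bromoketene, `O=[C:7]=[CH:9]Br`, C9 bears a bromine atom and a hydrogen atom and is doubly bonded to C7, the central carbon of the ketene unit. C7 has a second double bond, to an oxygen atom that carries no label. In the aldehyde `Clc1ccccc1[CH:8]=[O:6]`, C8 bears a hydrogen atom and an aryl ring and is doubly bonded to O6, which carries no further group. The aryl ring has a chlorine atom ortho to its point of attachment at C8, so the halogen of this partner stands on the ring and one position away from the ring carbon joined to the reacting carbon.

The two molecules become joined at two places. C9-C8 forms between the brominated carbon of the ketene and the formyl carbon of the aldehyde, and C7-O6 forms in the same step between the central ketene carbon and the aldehyde oxygen. C9-C7 drops to a single bond, and C8-O6 drops to a single bond.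

The product, `O=[C:7]1[O:6][C@@H:8](c2ccccc2Cl)[C@H:9]1Br`, is a four-membered lactone whose ring holds three carbon atoms and one oxygen atom. Its ring atoms run in the order C7, C9, C8, O6, with O6 bonded back to C7. C7 is now the lactone carbonyl carbon and retains its unlabelled oxygen. The bromine atom remains on C9, beside that carbonyl carbon, along with its hydrogen atom. The chlorinated aryl ring remains on C8, beside the ring oxygen O6, also with its hydrogen atom. Bromine and aryl ring thus stand on neighbouring ring carbons, and both of these carbons are drawn with a defined configuration.

This reaction's class has a card, which rests on 40 reactions of our own computing; each is, as drawn, a [2+2] cycloaddition of a ketene with a carbonyl compound to a beta-lactone, and has a path that joins its two ends; all of them pair a monosubstituted ketene with an aromatic aldehyde; the card was counted without this reaction, of which the same holds. At ωB97M-V/def2-TZVP//B3LYP-D3(BJ)/def2-SVP in the gas phase, all energies are electronic; a barrier counts from the separated molecules. The card's barriers have a median of 19.0 kcal/mol, which is the card's estimate for this reaction; eight of ten lie between 12.4 kcal/mol and 24.0 kcal/mol. Tried on its own members, each left out in turn, the median of the others misses the calculated barrier by 3.7 kcal/mol on the mean; 30% of these estimates lie within two kcal/mol. For this reaction the calculation gives a barrier of 18.5 kcal/mol. Against the card's middle eight tenths this barrier lies inside the span. The estimate is 0.5 kcal/mol too high; this miss is smaller than the card's mean error, 3.7 kcal/mol. At the saddle point, for C9-C8 eight of ten of the card's reactions have 2.45 Å to 2.60 Å; their median, the estimate, is 2.54 Å, and the calculation gives 2.45 Å, 0.09 Å from it; for C7-O6 eight of ten of the card's reactions have 1.62 Å to 1.78 Å; their median, the estimate, is 1.70 Å, and the calculation gives 1.71 Å, 0.01 Å from it. Which of the two forming bonds is the longer, the estimate has right: C9-C8. The saddle point is early, judged by how far the bond changes have come.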